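A: Start from the drawn reactants, `C[Si](C)(C)/[CH:2]=[CH:9]/[CH2:7][B:6](Cl)Cl` and `Cl[B:6](Cl)[CH2:7]/[CH:9]=[CH:2]/c1ccccc1`. Boron B6 carries two chlorines and sits on the methylene carbon C7. Next comes C9, double-bonded to C2. C2 carries the trimethylsilyl group in one reactant and the phenyl group in the other.

B: And the products?

A: They are `[CH2:7]=[CH:9][C@H:2]([B:6](Cl)Cl)[Si](C)(C)C` and `[CH2:7]=[CH:9][C@H:2]([B:6](Cl)Cl)c1ccccc1`. Boron now sits on C2, and the double bond lies between C7 and C9.

B: So the changed group stands on an atom that gains a bond?

A: Yes. B6-C2 forms and B6-C7 breaks. C7-C9 rises to a double bond and C9-C2 drops to a single bond. The two reactions differ only in the group on C2.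

B: What would one expect from the structures alone?

A: The forecaster reasoned that phenyl would conjugate strongly with the C9-C2 double bond in the reactant. That conjugation would largely be lost in the product, so the phenyl step should run uphill, and part of that should carry into the barrier. The trimethylsilyl group was expected to conjugate only weakly, and silicon should sit comfortably on a carbon that acquires boron. The forecaster expected the trimethylsilyl member to have the lower barrier, and it guessed the size of the gap as well.

B: And the energies?

A: Unless something else is named, an energy here is an electronic energy at ωB97M-V/def2-TZVP on geometries from B3LYP-D3(BJ)/def2-SVP in the gas phase, and a barrier is counted from the reactant at its lowest located minimum. On the order of the two members, the blind forecast that the trimethylsilyl member would have the lower barrier holds: the barrier in electronic energy above the reactant at its lowest located minimum at ωB97M-V/def2-TZVP//B3LYP-D3(BJ)/def2-SVP in the gas phase for the trimethylsilyl member, 19.0 kcal/mol, is lower than that for the phenyl member, 22.3 kcal/mol. The blind forecast of 3.0 kcal/mol for the gap by which the trimethylsilyl member would lie below the other, both barriers taken in electronic energy above the reactant at its lowest located minimum at ωB97M-V/def2-TZVP//B3LYP-D3(BJ)/def2-SVP in the gas phase, came out 0.3 kcal/mol too small, which counts as a hit. Counted member against member, the barrier in electronic energy above the reactant at its lowest located minimum at ωB97M-V/def2-TZVP//B3LYP-D3(BJ)/def2-SVP in the gas phase of the phenyl member lies 3.3 kcal/mol above that of the trimethylsilyl member.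

B: Now the transition states. Which bond comes next?

A: The bond orders are of Wiberg's kind, in the IAO basis, at B3LYP-D3(BJ)/def2-SVP. The group stands on C2. The next bond to ask about is B6-C2, the one forming there. B6-C2 at the transition state of the trimethylsilyl member, 1.77 Å, and that bond at the transition state of the phenyl member, 1.75 Å, are about the same. The share of its change in bond order that B6-C2 has made at the transition state of the phenyl member, 66%, is larger than that at the transition state of the trimethylsilyl member, 58%.

B: And B6-C7, the bond that breaks?

A: On that bond, the share of its change in bond order that B6-C7 has made at the transition state of the phenyl member, 49%, is larger than that at the transition state of the trimethylsilyl member, 43%.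

B: How do the two boron bonds stand within each member?

A: B6-C2 is further along than B6-C7 at the transition state of the trimethylsilyl member, and at the transition state of the phenyl member, B6-C7 is less advanced than B6-C2.

B: Where does each transition state stand on the path?

A: The transition state is central in both members.

B: Where does the step end?

A: The reaction energy in electronic energy between the separate, relaxed molecules of the two sides at ωB97M-V/def2-TZVP//B3LYP-D3(BJ)/def2-SVP in the gas phase for the trimethylsilyl member, -4.9 kcal/mol, is lower than that for the phenyl member, 4.3 kcal/mol.

B: Back to the breaking bond. How long is it at the two transition states?

A: B6-C7 at the transition state of the trimethylsilyl member, 1.84 Å, is shorter than that bond at the transition state of the phenyl member, 1.90 Å.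

B: Does the B6-C7 distance go along with the barrier in this pair?

A: In this pair the lower barrier in electronic energy above the reactant at its lowest located minimum at ωB97M-V/def2-TZVP//B3LYP-D3(BJ)/def2-SVP in the gas phase goes with the shorter B6-C7 distance at the transition state.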